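`C/[N:8]=[N+:5](\C)[N-:4]C(=O)C(F)(F)F.C[C:3]#[CH:2]`

Methyl groups sit on N8 and N5, a trifluoroacetyl group sits on N4, and on the alkyne C3 bears a methyl group while C2 bears a hydrogen, in the reaction `C/[N:8]=[N+:5](\C)[N-:4]C(=O)C(F)(F)F.C[C:3]#[CH:2]>>C[N:8]1[N:5](C)[N:4](C(=O)C(F)(F)F)[C:3](C)=[CH:2]1`. The step drawn here, read from left to right, is a 1,3-dipolar cycloaddition of an azimine to an alkyne. The azimine on the left is an open chain of three nitrogens, N8, N5 and N4, with a double bond between N8 and N5, a formal positive charge on N5 and a formal negative charge on N4. The carbonyl carbon of the trifluoroacetyl group is bonded directly to N4, and the trifluoromethyl group is attached to that carbonyl carbon. The second reactant is propyne, a terminal alkyne whose triple bond joins C2 and C3. On the right stands one molecule, a ring of five atoms in the order N8, N5, N4, C3, C2, with three adjacent nitrogens and two adjacent carbons. Two bonds are new on the product side: N8-C2 forms at the hydrogen-bearing end of the alkyne, and N4-C3 forms at its methyl-bearing end. No connection present in the reactants is gone in the drawing. N8-N5 drops to a single bond. C2-C3 stands as the one double bond of the ring. The product carries no formal charges. Reaction energies are differences between the separate, relaxed molecules of the two sides; the energies are electronic, in the gas phase; only the level of the energy changes: the geometries are those of B3LYP-D3(BJ)/def2-SVP. This step's reaction energy reads -58.8 kcal/mol at M06-2X/def2-TZVP and -61.5 kcal/mol at ωB97M-V/def2-TZVP: a shift of -2.7 kcal/mol. Over 413 counted steps of this class, the median shift is -2.8 kcal/mol and eight of ten fall between -3.7 kcal/mol and -1.8 kcal/mol; among those counted, this step lies inside that span. With a further step of this class in hand, the class's rule gives its reaction energy at ωB97M-V/def2-TZVP as the one at M06-2X/def2-TZVP less 2.8 kcal/mol, with a margin of 1.0 kcal/mol, as far as that span reaches from the median; the margin tells how well the one level can stand in for the other in this class, not how accurate either is. This step by the rule: -58.8 kcal/mol less 2.8 kcal/mol comes to -61.6 kcal/mol, against -61.5 kcal/mol at ωB97M-V/def2-TZVP; the difference, 0.1 kcal/mol, is inside the margin.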